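Start with the enone `c1coc([C:5]([CH:6]=[CH2:2])=[O:1])c1`. The carbonyl carbon C5 carries a furyl ring on one side and the vinyl group on the other, so the chain O1, C5, C6, C2 runs from the carbonyl oxygen to an unsubstituted methylene end. The partner `C1[CH:3]=[CH:4]1` is a ring of three carbons whose double bond joins C3 and C4, each bearing one hydrogen, with a methylene group bridging them.

What has to change to reach `c1coc([C:5]2=[CH:6][CH2:2][C@H:3]3C[C@H:4]3[O:1]2)c1`? Two bonds form: C2-C3 is a new bond from the methylene end to one alkene carbon, and O1-C4 is a new bond from the carbonyl oxygen to the other alkene carbon. C2-C6 drops to a single bond, C5-O1 drops to a single bond and C3-C4 drops to a single bond, while C6-C5 rises to a double bond. The product keeps the three-membered ring, now fused along C3-C4 to a new oxygen-containing ring that holds the furyl group on C5.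

What does the saddle point look like? The reacting atoms form a ring of six atoms there, and the approach is endo. Its geometry, like that of the minima on both sides, was optimised at B3LYP-D3(BJ)/def2-SVP in the gas phase; the other levels are single points on those structures.

How high is the barrier, and how does the number depend on the level named beside it? One convention comes before any energy: unless something else is named, an energy here is an electronic energy at B3LYP-D3(BJ)/def2-SVP in the gas phase, and a barrier is counted from the separated molecules. For the geometry's own level the calculation finds a 5.4 kcal/mol barrier in electronic energy above the separated molecules at B3LYP-D3(BJ)/def2-SVP in the gas phase.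

What does the same level yield once its dispersion term is left out? The result is a 12.7 kcal/mol barrier in electronic energy above the separated molecules at B3LYP/def2-SVP//B3LYP-D3(BJ)/def2-SVP in the gas phase. Said as a difference, at B3LYP-D3(BJ)/def2-SVP, in electronic energy, the D3(BJ) dispersion term lowers the barrier, counted from the separated molecules, by 7.3 kcal/mol.

What do the three remaining levels return? One of them has a 10.9 kcal/mol barrier in electronic energy above the separated molecules at M06-2X/def2-TZVP//B3LYP-D3(BJ)/def2-SVP in the gas phase. Next stands an 11.1 kcal/mol barrier in electronic energy above the separated molecules at ωB97M-V/def2-TZVP//B3LYP-D3(BJ)/def2-SVP in the gas phase. The third single point comes out as a 12.5 kcal/mol barrier in electronic energy above the separated molecules at ωB97X-D/def2-TZVP//B3LYP-D3(BJ)/def2-SVP in the gas phase.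

What separates the two sides of the step in energy? The optimisation level has a reaction energy of -55.4 kcal/mol in electronic energy between the separate, relaxed molecules of the two sides at B3LYP-D3(BJ)/def2-SVP in the gas phase, and leaving out the dispersion term leaves a reaction energy of -49.7 kcal/mol in electronic energy between the separate, relaxed molecules of the two sides at B3LYP/def2-SVP//B3LYP-D3(BJ)/def2-SVP in the gas phase. In the order used above, the other levels have a reaction energy of -54.7 kcal/mol in electronic energy between the separate, relaxed molecules of the two sides at M06-2X/def2-TZVP//B3LYP-D3(BJ)/def2-SVP in the gas phase, a reaction energy of -54.3 kcal/mol in electronic energy between the separate, relaxed molecules of the two sides at ωB97M-V/def2-TZVP//B3LYP-D3(BJ)/def2-SVP in the gas phase and a reaction energy of -54.3 kcal/mol in electronic energy between the separate, relaxed molecules of the two sides at ωB97X-D/def2-TZVP//B3LYP-D3(BJ)/def2-SVP in the gas phase.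

How does each of these barriers stand against that of the geometry's own level? In electronic energy in the gas phase, the change from B3LYP-D3(BJ)/def2-SVP to M06-2X/def2-TZVP//B3LYP-D3(BJ)/def2-SVP raises the barrier, counted from the separated molecules, by 5.5 kcal/mol. In electronic energy in the gas phase, the change from B3LYP-D3(BJ)/def2-SVP to ωB97M-V/def2-TZVP//B3LYP-D3(BJ)/def2-SVP raises the barrier, counted from the separated molecules, by 5.7 kcal/mol. In electronic energy in the gas phase, the change from B3LYP-D3(BJ)/def2-SVP to ωB97X-D/def2-TZVP//B3LYP-D3(BJ)/def2-SVP raises the barrier, counted from the separated molecules, by 7.1 kcal/mol.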